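Bonds to make and break, reading the labels in `C/[N+:3]([CH2-:7])=[CH:9]/[C:8](C)=O.COC(=O)[C:1]#[C:6]C(F)(F)F>>COC(=O)[C:1]1=[C:6](C(F)(F)F)[CH2:7][N:3](C)[C@H:9]1[C:8](C)=O`: C9-C1 and C7-C6 form, and nothing is drawn as breaking. As drawn, from left to right, this step is a 1,3-dipolar cycloaddition of an azomethine ylide to an alkyne. Partner A is `[CH2-:7]/[N+:3](C)=[CH:9]\[C:8](C)=O`, which bears N3, C7, C8 and C9, and partner B is `COC(=O)[C:1]#[C:6]C(F)(F)F`, which bears C1 and C6.

Note to self: go through the atoms one at a time. In partner A, N3 carries a methyl group and the formal positive charge, and C7 is a methylene end with the formal negative charge. C9 carries one hydrogen and C8, the carbonyl carbon of an acetyl group. In partner B, C1 carries the ester group and C6 the trifluoromethyl group, and C1-C6 is drawn as a triple bond. In the product that same pair of carbons is drawn with a double bond, and the N3-C9 double bond of partner A has become a single bond. C7 and C9 are the two ends of partner A, joined through N3, and C1 and C6 are the two ends of the triple bond, so a ring closes. The product holds a five-membered ring.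

Questions to keep in view: how long are the two new bonds at the saddle point, how far have they come, which partner gives up electrons, what does bending each partner cost, and how high is the climb?

Geometry comes next. The calculation locates a saddle point with a single imaginary frequency of 190i cm-1 and lengths of 2.68 Å for C9-C1 and 2.33 Å for C7-C6 at the transition state. For scale, the path closes with a C9-C1 distance of 1.51 Å at the product end of the path and a C7-C6 distance of 1.50 Å. In the imaginary mode, C7-C6 makes up 89% of the stretching of the two forming bonds in the imaginary mode, and C9-C1 makes up 11% of the stretching of the two forming bonds in the imaginary mode.

How far have the new bonds come? The bond orders are of Wiberg's kind, in the IAO basis and the charges are IAO charges, at B3LYP-D3(BJ)/def2-SVP. The forming bonds carry a C9-C1 bond order of 0.12 at the transition state and a C7-C6 bond order of 0.24. On average the two forming bonds stand at 16% of their change in bond order, and the saddle point is early. Now the neighbouring bonds at that same point. Partner B shows a C1-C6 bond order of 2.51 at the transition state, and partner A shows a C7-N3 bond order of 1.41 and a C9-C8 bond order of 1.15.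

Which partner gives electrons? Partner A has given up 0.23 e of charge at the transition state, and partner B has taken up 0.23 e of charge at the transition state. On the atoms themselves, partner A has C9 with a charge of -0.25 e at the reactant end of the path, set beside C9 with a charge of -0.18 e at the transition state. Partner B has C6 with a charge of -0.06 e at the reactant end of the path, set beside C6 with a charge of -0.11 e at the transition state.

Energies now. The level is ωB97M-V/def2-TZVP//B3LYP-D3(BJ)/def2-SVP in the gas phase, the energies are given in enthalpy and a barrier is counted from the complex of the two partners, unless something else is named. What does it cost to bend each partner into shape? The electronic distortion energy of partner B at B3LYP-D3(BJ)/def2-SVP in the gas phase, 6.1 kcal/mol, is larger than that of partner A, 4.9 kcal/mol. Against that cost stands an electronic interaction energy of -22.0 kcal/mol between the two distorted partners at the transition state at B3LYP-D3(BJ)/def2-SVP in the gas phase.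

How high is the climb? The calculation gives a barrier of 3.1 kcal/mol above the complex of the two partners, in enthalpy at ωB97M-V/def2-TZVP//B3LYP-D3(BJ)/def2-SVP in the gas phase. And where does the step end? The path closes with a reaction energy of -68.6 kcal/mol between the minima at the two ends of the path, in enthalpy at ωB97M-V/def2-TZVP//B3LYP-D3(BJ)/def2-SVP in the gas phase.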